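`CC(=O)OC[C:2]1=[CH:9][CH:5]=[CH:4][CH2:3][S:6](=O)(=O)[CH2:8]1`

C3-S6 and C8-S6 are the two bonds to break in `CC(=O)OC[C:2]1=[CH:9][CH:5]=[CH:4][CH2:3][S:6](=O)(=O)[CH2:8]1>>CC(=O)OC[C:2](/[CH:9]=[CH:5]\[CH:4]=[CH2:3])=[CH2:8].O=[S:6]=O`. As drawn, from left to right, this step is a cheletropic loss of sulfur dioxide from a 2,7-dihydrothiepine 1,1-dioxide to a hexa-1,3,5-triene whose middle double bond is cis along the chain.

What is the molecule on the left? It is a seven-membered ring of six carbons and one sulfur, with its atoms in the order C2, C9, C5, C4, C3, S6, C8. Double bonds stand at C9-C2 and C4-C5. S6 carries two oxygens, each by a double bond.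

What sits at the reacting atoms? C3 and C8 are methylene carbons, each bonded to S6. C2 carries the one substituent of the ring, a methylene group bonded through oxygen to an acetyl group. C4, C5 and C9 each carry one hydrogen.

What stands on the right? There are two separate molecules. One is sulfur dioxide, made up of S6 and its two oxygens. The other is an open chain with its carbons in the order C3, C4, C5, C9, C2, C8, and with C3 and C8 as its methylene ends.

Which bonds of the chain differ from the ring? C3-C4, C5-C9 and C2-C8 each rise to a double bond. C4-C5 and C9-C2 each drop to a single bond.

Both levels are run on one set of geometries, from B3LYP-D3(BJ)/def2-SVP; a reaction energy is the difference between the separate, relaxed molecules of the two sides; the energies are electronic, in the gas phase. From B3LYP-D3(BJ)/def2-SVP to B3LYP-D3(BJ)/def2-TZVP this step's reaction energy goes from 19.4 kcal/mol to 20.9 kcal/mol; the shift is +1.5 kcal/mol. Over 137 counted steps of this class, shifts run from +1.7 kcal/mol to +3.9 kcal/mol in eight cases of ten, with a median of +3.2 kcal/mol; this step is among those counted and lies under that span. For a further step in this class, add 3.2 kcal/mol to its reaction energy at B3LYP-D3(BJ)/def2-SVP to estimate the one at B3LYP-D3(BJ)/def2-TZVP, usually to within 1.5 kcal/mol (how far the span above reaches from its median); that margin is on the change of level alone. Applied to this step, the rule turns 19.4 kcal/mol into 22.6 kcal/mol (plus 3.2 kcal/mol); at B3LYP-D3(BJ)/def2-TZVP the calculation gives 20.9 kcal/mol; 1.7 kcal/mol apart, outside the margin.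

How often such an estimate holds was counted on some computed cases of the class; for further cases it may hold less often.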